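How far along its path does the saddle point of this step lie, and does the step go with its class?

Let us begin at the reactant end of the path, before any bond has started to change, and take the step as drawn: `Cc1ccc([C:5](/[CH:9]=[C:6](/C)[O:4][CH:3]=O)=[O:2])cc1>>Cc1ccc(/[C:5](=[CH:9]/[C:6](C)=[O:4])[O:2][CH:3]=O)cc1`.

As drawn, from left to right, this step is a 1,5-shift of an acyl group between the two oxygens of an enol ester of a 1,3-dicarbonyl compound.

Read the reactant atom by atom. C5 is a ketone carbon, with O2 doubly bonded to it, and it carries a benzene ring that has a methyl group para to C5. C5 is joined to C9, which bears one hydrogen and is doubly bonded to C6. C6 carries a methyl group and O4. O4 is the enol oxygen, and it is singly bonded to C3. C3 bears one hydrogen and a doubly bonded oxygen of its own, and that makes the group on O4 a formyl group. The atoms O2, C5, C9, C6 and O4 form a chain that links the two oxygens, and the formyl group stands on one end of that chain.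

Now go to the product end. C3 stands on O2, with its hydrogen and its own doubly bonded oxygen unchanged. O2 is now the enol oxygen on C5, and C5 still carries the methyl-bearing benzene ring. C5 is doubly bonded to C9. C6 is now a ketone carbon, with O4 doubly bonded to it and its methyl group still in place, and C6 with these two makes up an acetyl group on C9.

In terms of bonds, O2-C3 forms and O4-C3 breaks. C5-C9 rises to a double bond, and C6-O4 rises to a double bond. O2-C5 drops to a single bond, and C9-C6 drops to a single bond. The two ends of the chain differ as drawn: C5 bears the benzene ring, C6 bears the methyl group, and C9, between them, bears a hydrogen. So the formyl group starts on the oxygen beside the methyl-bearing carbon and ends on the oxygen beside the ring-bearing carbon.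

At B3LYP-D3(BJ)/def2-SVP in the gas phase: electronic energies, counted from the minimum at the reactant end of the path; a bond's progress is the share made of its change in Wiberg bond order between the path's two ends.

The barrier comes to 10.1 kcal/mol, the reaction energy to +0.2 kcal/mol.

The saddle point in numbers: O2-C3 1.66 Å (bond order 0.55) and O4-C3 1.67 Å (bond order 0.54).

On the mean the two forming and breaking bonds have come 51% of their way at the saddle point; the 73 steps of its class computed alike show a median of 50%, eight of ten between 49% and 51%: this step lies at the upper edge of that span, within a point of its end.

Of these steps the half with a reaction energy of +0.3 kcal/mol or under has its saddle points at a median of 50%, the other half at 51%: within a point of each other: in this class the two halves do not part; this step is of the half with the lower reaction energies.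

Taken class by class, 87 classes computed alike: the classes' saddle points lie at a median of 27% in the third with the most downhill median reaction energies (-107.9 kcal/mol to -31.5 kcal/mol), 39% in the middle third, 51% in the third at the uphill end (-9.5 kcal/mol to +39.7 kcal/mol); this step's class, at +0.3 kcal/mol, belongs to the last third; for related steps textbooks know this direction, the more downhill the earlier the saddle point, as the Hammond postulate.

Within one point of the median of this step's class: there lie eight of ten or more of its steps, and so much a next step of the class has to allow for.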